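What actually changes when this isocyanide turns into a nitrile, and how high is the barrier on the way?

Begin with what sits on and next to the reacting atoms: `FC(F)(F)c1cccc(-c2cccc[c:8]2[N+:1]#[C-:9])c1>>FC(F)(F)c1cccc(-c2cccc[c:8]2[C:9]#[N:1])c1`. On the left, C8 is a carbon of a six-membered benzene ring, and it carries a two-atom group. N1 is the atom of that group attached to the ring, and C9 stands at the free end. A triple bond is drawn between these two atoms, with a formal plus charge on N1 and a formal minus charge on C9. C8 has two different neighbours in its ring. One bears a hydrogen, and the other bears a second benzene ring. That second ring carries a trifluoromethyl group, meta to the link between the two rings.

Now read the right-hand side. Here C9 is the atom attached to the ring, N1 stands at the free end, and neither atom bears a formal charge. The triple bond between them is drawn as before. The two rings, the link between them and the trifluoromethyl group appear unchanged, and each ring carries four hydrogens on both sides of the arrow. No partner enters and no atom leaves, so this is one molecule turning into its isomer.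

Which bonds have to change, then? The two-atom group keeps both of its atoms and swaps the end by which it is attached to the ring. Both changes fall on one ring carbon: C8-N1 breaks and C8-C9 forms.

So how high is the pass between these two isomers, and how far does that number differ from one setting to another?

Each number in a solvent rests on single points at the gas-phase geometries, in electronic energy at B3LYP-D3(BJ)/def2-SVP, and is set against the gas phase; the barrier is counted from the minimum at the reactant end of the path; up to 0.5 kcal/mol counts as about the same. For this isomerisation the calculation finds a barrier of 42.2 kcal/mol in the gas phase. In acetonitrile the conductor-like model raises the barrier by 0.6 kcal/mol and SMD leaves it unchanged to the tenth of a kcal/mol: the second counts as about the same as in the gas phase. In toluene the conductor-like model raises the barrier by 0.3 kcal/mol and SMD lowers it by 0.1 kcal/mol: both count as about the same as in the gas phase. In the conductor-like model the barrier comes out about the same in acetonitrile and in toluene: 0.3 kcal/mol apart. The charges are IAO charges. The labelled atoms are C8, the ring carbon, N1, the nitrogen of the two-atom group, and C9, the carbon of that group, and at these atoms C8-N1 breaks and C8-C9 forms. Signs aside, the labelled atoms bear about as much charge at the transition state as at the reactant end of the path. Of every 100 steps computed alike whose labelled atoms bear about as much charge, signs aside, at the transition state, acetonitrile in the conductor-like model lowers the barrier in 54, leaves it about the same in 33 and raises it in 13: this step is one of the 13 with the higher barrier; in SMD acetonitrile leaves this step's barrier about the same.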